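We start at the reactant end, with both molecules still as drawn. On the left of the board stands `Br[C:5]#[N+:8][O-:2]`: a bromine on C5, a triple bond from C5 to N8, and O2 on N8, with a formal positive charge on nitrogen and a formal negative charge on oxygen. On the right stands `O=C1C=C(F)C(=O)[CH:6]=[CH:7]1`, a six-membered ring with two carbonyl groups and two ring double bonds. One of these double bonds bears the fluorine. The other bears only hydrogens, and that is C6-C7.

Now the product, `O=C1C=C(F)C(=O)[C@H:6]2[C:5](Br)=[N:8][O:2][C@@H:7]12`. We read off what has to happen. C5-C6 forms and O2-C7 forms. C5-N8 drops to a double bond, and C6-C7 drops to a single bond. The atoms C5, N8, O2, C7 and C6 end up in a new five-membered ring, joined to the six-membered ring along the C6 and C7 edge.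

That leaves us with questions for the path. Where do the atoms stand at the beginning of the stretch in which the bonds change? Where on that stretch does the transition state lie, and how high is it? Does the path pause anywhere between the two ends? How far along is each of the two new bonds when it reaches the midpoint of its own change?

We need conventions for what comes next: charges are IAO charges and bond orders are Wiberg bond orders in the IAO basis, and the level is B3LYP-D3(BJ)/def2-SVP in the gas phase and the energies are given in electronic energy, unless something else is named; a barrier is counted from the complex of the two partners.

We look at the two gaps, from C5 to C6 and from O2 to C7, near the start. 3% into the stretch of the path in which the bonds change, the electronic energy at B3LYP-D3(BJ)/def2-SVP in the gas phase stands at 5.5 kcal/mol above the complex of the two partners; C5-C6 is 2.60 Å long (bond order 0.06), O2-C7 is 2.56 Å long (0.06).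

Next we ask for the top of the profile. In the calculation, the transition state lies at 35% of the stretch of the path in which the bonds change, and judged by how far the bond changes have come, the transition state is early. The saddle point stands for a barrier in electronic energy above the complex of the two partners at B3LYP-D3(BJ)/def2-SVP in the gas phase that comes to 10.3 kcal/mol. Beside it we write the second computed value, a barrier in electronic energy above the complex of the two partners at ωB97M-V/def2-TZVP//B3LYP-D3(BJ)/def2-SVP in the gas phase that comes to 13.1 kcal/mol.

As for a pause on the way, the path runs in one stage.

Then the two new bonds, each taken by itself. For the carbon-carbon bond, C5-C6 reaches half of its change at 50% of the stretch of the path in which the bonds change. For the oxygen-carbon bond, O2-C7 reaches half of its change at 58% of that stretch.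

What remains is the product end, where we look at the same two distances and at the energy once the five-membered ring stands closed. 100% into the stretch of the path in which the bonds change, the electronic energy at B3LYP-D3(BJ)/def2-SVP in the gas phase stands at 26.8 kcal/mol below the complex of the two partners; C5-C6 is 1.56 Å long (bond order 0.93), O2-C7 is 1.58 Å long (0.84).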